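For the reaction `[CH:7]#[N+:5][O-:2].COC(=O)[C:1]#[C:6]c1ccccc1>>COC(=O)[c:1]1[cH:7][n:5][o:2][c:6]1-c1ccccc1`, how far have the forming bonds come at the saddle point, and where does that stand among the steps of its class?

The ring of atoms in which the bonds change has five members at the saddle point: read around it, they are C7, N5, O2, C6 and C1. Three of these atoms, C7, N5 and O2, come from one partner, and the remaining two, C6 and C1, come from the other.

The step drawn here, read from left to right, is a 1,3-dipolar cycloaddition of a nitrile oxide to an alkyne.

The nitrile oxide `[CH:7]#[N+:5][O-:2]` is the parent of its kind, a chain of C7, N5 and O2. Its one substituent is the hydrogen on C7. N5 carries a formal positive charge, O2 a formal negative charge, and neither of these two atoms bears any further group. The alkyne `COC(=O)[C:1]#[C:6]c1ccccc1` has a substituent on each end of its triple bond. C1 bears a methyl ester group, joined through the carbonyl carbon, and C6 bears a phenyl group.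

Two bonds form in the same step. C7-C1 joins the carbon end of the nitrile oxide to the alkyne carbon that bears the ester group. O2-C6 joins the oxygen end to the alkyne carbon that bears the phenyl group. Nothing comes off either partner, and no bond breaks: every atom of both reactants is found again in the one product. Three bonds stay in place as links of the new ring. C7-N5 is a triple bond in the nitrile oxide and a ring bond in the product. C1-C6 is a triple bond in the alkyne and a ring bond in the product. N5-O2 joins the same two atoms on both sides of the arrow, and its charges are gone from the drawn product.

The product `COC(=O)[c:1]1[cH:7][n:5][o:2][c:6]1-c1ccccc1` is an isoxazole, whose ring has five atoms. Going around that ring, one meets C1, C7, N5, O2 and C6. The ester group stays on C1, beside C7, which still carries its hydrogen. The phenyl group stays on C6, beside O2. The two groups stand on neighbouring ring atoms.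

Counted from the complex of the two partners, the energies are electronic, at B3LYP-D3(BJ)/def2-SVP in the gas phase; how far a bond has come is measured by the share made of its change in Wiberg bond order from end to end of the path. The step has a barrier of 19.6 kcal/mol and a reaction energy of -73.2 kcal/mol. The saddle point has C7-C1 at 2.18 Å (bond order 0.25) and O2-C6 at 2.54 Å (bond order 0.16). The 118 steps of its class, computed alike, have a median of 18% for how far the two forming bonds have come at the saddle point, and eight of ten lie between 16% and 20%; here it is 17% on the mean: this step lies at the lower edge of that span. Halved at the median of their reaction energies, -76.2 kcal/mol, these steps show a median of 17% at the saddle points of the more downhill half and of 19% in the other half: in this class the bonds have come less far at the saddle points of the more downhill steps; this step is of the less downhill half. Beside two other classes computed alike, from the most downhill on, each with its median reaction energy and the median of how far the bonds have come at its saddle points: this step's own class, 118 steps: -76.2 kcal/mol, 18%; 342 steps of the kind a [2+2] cycloaddition of a ketene with a carbonyl compound to a beta-lactone: -30.7 kcal/mol, 34%; 32 steps of the kind a [2+2] cycloreversion of a cyclobutanone to a ketene and an alkene: +22.7 kcal/mol, 52%.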